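`O=[N+]([O-])c1ccc(-c2cc[n:5][c:7]([N:1]=[N+:8]=[N-:3])c2)cc1`

Which bonds have to be made and broken at N5, N3 and C7 in `O=[N+]([O-])c1ccc(-c2cc[n:5][c:7]([N:1]=[N+:8]=[N-:3])c2)cc1>>O=[N+]([O-])c1ccc(-c2cc[n:5]3[n:3][n:8][n:1][c:7]3c2)cc1`?

The step drawn here, read from left to right, is an azide-tetrazole ring closure.

What stands on the left? The molecule is a pyridine ring with two substituents. C7, a ring carbon bonded to the ring nitrogen N5, carries an azide group through N1. That group is an open chain of three nitrogens, N1, N8 and N3, drawn with two double bonds, a formal positive charge on N8 and a formal negative charge on N3. The ring carbon opposite N5 carries a phenyl ring, and this phenyl ring bears a nitro group opposite its link to the pyridine ring.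

What stands on the right? The product holds a five-membered ring of four nitrogens and one carbon, fused to the six-membered ring. The two rings share N5 and C7. Going round the new ring, the atoms run N5, N3, N8, N1, C7.

Which bond is new? N5-N3 forms. It joins the ring nitrogen to the end of the azide chain, and N3, bonded to N8 alone on the left, has two ring neighbours on the right.

Which bond is gone? The drawing marks none as broken. C7-N1 gains double-bond character as drawn, and N5 has three neighbours on the right: C7, N3 and a ring carbon bearing hydrogen. The formal charges on N8 and N3 are absent from the product as drawn.

Each reaction energy is taken between the reactant and the product, each at its lowest located minimum; one set of geometries, optimised at B3LYP-D3(BJ)/def2-SVP, serves both levels; all energies are electronic energies in the gas phase. The reaction energy of this step is -1.3 kcal/mol at M06-2X/def2-TZVP, -3.6 kcal/mol at ωB97M-V/def2-TZVP; that is a shift of -2.3 kcal/mol. Among the 401 steps counted for this class, the median shift is -2.4 kcal/mol, with eight of ten between -2.9 kcal/mol and -2.2 kcal/mol; among those counted, this step lies inside that span. Given a further step of the class, take 2.4 kcal/mol off the value at M06-2X/def2-TZVP, and the result estimates that step's reaction energy at ωB97M-V/def2-TZVP, usually to within 0.5 kcal/mol, that span's farthest reach from its median; what the margin covers is the shift's spread among the counted steps, not the error of either level. On this step: -1.3 kcal/mol less 2.4 kcal/mol gives -3.7 kcal/mol; at ωB97M-V/def2-TZVP the calculation gives -3.6 kcal/mol; the difference, 0.1 kcal/mol, is inside the margin.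

How often such an estimate holds was counted on some computed cases of the class; for further cases it may hold less often.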